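Question: what does the step `C[CH:1](C)[NH:4][CH2:5][NH:6]O>>C[CH:1](C)[NH:6]O.[NH:4]=[CH2:5]` do to its bonds, and where does its barrier stand among the steps of its class? An isopropyl group sits on N4 through its central carbon C1, a hydroxy group sits on N6, and the methylene carbon C5 links the two nitrogens. This step is classed by the bonds that change in it: a carbon-nitrogen bond forms, two carbon-nitrogen bonds break and a carbon-nitrogen single bond becomes a double bond; the other members are steps that start from one molecule, taken from a public data set and computed anew, that share this pattern. In the steps of one class the same bonds change and the same ones share an atom; the members have at most 10 non-hydrogen atoms.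

In the open chain of `C[CH:1](C)[NH:4][CH2:5][NH:6]O`, N4 and N6 each bear one hydrogen, C5 bears two, and C1 bears one hydrogen and two methyl groups; the chain has no ring, no multiple bond and no formal charge. In the step, C1-N4 breaks, C5-N6 breaks, C1-N6 forms, and C5-N4 rises to a double bond. At the saddle point the reacting atoms C1, N4, C5 and N6 form a ring of four atoms. One molecule gives two. What is new in `C[CH:1](C)[NH:6]O` is the isopropyl group on N6, which now bears that group, the hydroxy group and one hydrogen. What is new in `[CH2:5]=[NH:4]` is the double bond between C5, with its two hydrogens, and N4, with its one hydrogen.

Both barriers are electronic energies in the gas phase, counted from the minimum at the reactant end of the path, on geometries from B3LYP-D3(BJ)/def2-SVP. This step's barrier is 89.2 kcal/mol at M06-2X/def2-TZVP and 87.2 kcal/mol at ωB97M-V/def2-TZVP: it moves by -2.0 kcal/mol. Of its class 162 steps are computed alike: for them that move has a median of -1.2 kcal/mol, and eight of ten lie between -1.9 kcal/mol and -0.5 kcal/mol: this step lies under the lower end of that span. For a next step computed alike expect the barrier at ωB97M-V/def2-TZVP within 0.7 kcal/mol of its barrier at M06-2X/def2-TZVP plus the class's median: of the steps counted, eight of ten or more bear that out. Left as it stands, this step's 89.2 kcal/mol at M06-2X/def2-TZVP lies 2.0 kcal/mol from its barrier at ωB97M-V/def2-TZVP; the class's median added gives a sum of 88.0 kcal/mol, 0.8 kcal/mol away: outside the allowance. This step belongs to the 162 steps counted.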